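I begin with the drawings. The ring partner is `O=c1o[cH:4][c:8](C(F)(F)F)[cH:3][cH:1]1`. C4 is bonded to the ring oxygen. C1 is bonded to the carbonyl carbon. The trifluoromethyl group sits on C8, right next to C4. The alkyne of the first member is `c1ccc([C:2]#[CH:9])nc1`, and that of the second is `O=[N+]([O-])c1ccc([C:2]#[CH:9])cc1`. In both, C9 is the terminal carbon and still carries its hydrogen. C2 carries the ring.

The reaction as drawn for the 2-pyridyl member is `O=c1o[cH:4][c:8](C(F)(F)F)[cH:3][cH:1]1.c1ccc([C:2]#[CH:9])nc1>>O=C1O[C@@H:4]2[C:8](C(F)(F)F)=[CH:3][C@H:1]1[CH:9]=[C:2]2c1ccccn1`. I count two new bonds: C1-C9 and C4-C2.

So what has been changed? Only the group on C2, and C2 is itself a reacting atom. In one member that group is 2-pyridyl, with its ring nitrogen next to the carbon attached to C2. In the other it is 4-nitrophenyl, with the nitro group para to that carbon.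

The forecaster reasoned that negative character would build up on C2. It reasoned that a para nitro group should spread that charge over the ring and onto the nitro oxygens. The forecaster thought the pyridyl ring would stabilize such charge less. The forecaster argued that the nitro group would sharpen the charge transfer with the diene. The pyridyl nitrogen lone pair was thought to cost something beside the lactone oxygen. The forecaster concluded that the 4-nitrophenyl member would have the lower barrier by a definite margin.

Now the energies: the level is ωB97M-V/def2-TZVP//B3LYP-D3(BJ)/def2-SVP in the gas phase and the energies are given in electronic energy, unless something else is named; a barrier is counted from the separated molecules. The blind forecast that the 4-nitrophenyl member would have the lower barrier does not hold: the barrier in electronic energy above the separated molecules at ωB97M-V/def2-TZVP//B3LYP-D3(BJ)/def2-SVP in the gas phase for the 2-pyridyl member, 19.6 kcal/mol, is lower than that for the 4-nitrophenyl member, 22.6 kcal/mol. On the size of the gap, the blind forecast of 1.5 kcal/mol for the gap by which the 4-nitrophenyl member would lie below the other, both barriers taken in electronic energy above the separated molecules at ωB97M-V/def2-TZVP//B3LYP-D3(BJ)/def2-SVP in the gas phase, came out 4.5 kcal/mol too large. From one member to the other, the barrier in electronic energy above the separated molecules at ωB97M-V/def2-TZVP//B3LYP-D3(BJ)/def2-SVP in the gas phase of the 2-pyridyl member lies 3.0 kcal/mol below that of the 4-nitrophenyl member.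

Next I look at the transition states. A convention comes in here: by bond order is meant the Wiberg bond order in the IAO basis, at B3LYP-D3(BJ)/def2-SVP. C2 carries the changed group. The bond I ask about now is C4-C2. C4-C2 at the transition state of the 2-pyridyl member, 2.18 Å, is shorter than that bond at the transition state of the 4-nitrophenyl member, 2.31 Å. The share of its change in bond order that C4-C2 has made at the transition state of the 4-nitrophenyl member, 29%, and that at the transition state of the 2-pyridyl member, 34%, are about the same.

Then I take C1-C9, at the terminal carbon of the alkyne. C1-C9 at the transition state of the 4-nitrophenyl member, 2.09 Å, is shorter than that bond at the transition state of the 2-pyridyl member, 2.27 Å. The share of its change in bond order that C1-C9 has made at the transition state of the 2-pyridyl member, 32%, is smaller than that at the transition state of the 4-nitrophenyl member, 42%.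

Now I set the two new bonds side by side inside each member. C4-C2 at the transition state of the 2-pyridyl member, 2.18 Å, is shorter than C1-C9, 2.27 Å. In the other member, C4-C2 at the transition state of the 4-nitrophenyl member, 2.31 Å, is longer than C1-C9, 2.09 Å.

Where do these structures sit on the path? The transition state is early in both members.

Where does the step end? The reaction energy in electronic energy between the separate, relaxed molecules of the two sides at ωB97M-V/def2-TZVP//B3LYP-D3(BJ)/def2-SVP in the gas phase for the 2-pyridyl member, -44.3 kcal/mol, is lower than that for the 4-nitrophenyl member, -40.0 kcal/mol.

I look at the barriers once more. The barrier in electronic energy above the separated molecules at B3LYP-D3(BJ)/def2-SVP in the gas phase for the 4-nitrophenyl member, 17.2 kcal/mol, is higher than that for the 2-pyridyl member, 14.1 kcal/mol.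

Does the C4-C2 distance at the transition state go with the barrier here?

In this pair the lower barrier in electronic energy above the separated molecules at ωB97M-V/def2-TZVP//B3LYP-D3(BJ)/def2-SVP in the gas phase goes with the shorter C4-C2 distance at the transition state.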